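Bonds to make, read off `[CH:9]#[N+:6][CH2-:8].CO[C:4]#[C:3]C>>CO[C:4]1=[C:3](C)[CH2:8][N:6]=[CH:9]1`: C9-C4 and C8-C3. None breaks as drawn, but C4-C3 and C9-N6 each drop to a double bond. C9 and C8 are the two carbons of `C#[N+][CH2-]`. C4 and C3 are the alkyne carbons of `C[C:3]#[C:4]OC`; C4 carries the methoxy group and C3 the methyl group. The product has a five-membered ring with one nitrogen in it. The step drawn here, read from left to right, is a 1,3-dipolar cycloaddition of a nitrile ylide to an alkyne.

How high is the barrier of this step? One saddle point can carry several correct numbers, so which one do I write down, and how far does it move with the kind of energy and the level?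

House convention for these notes: unless something else is named, an energy here is an electronic energy at ωB97M-V/def2-TZVP on geometries from B3LYP-D3(BJ)/def2-SVP in the gas phase, and a barrier is counted from the complex of the two partners. For this saddle point the calculation finds a barrier of 14.6 kcal/mol in electronic energy above the complex of the two partners at ωB97M-V/def2-TZVP//B3LYP-D3(BJ)/def2-SVP in the gas phase.

Now up the ladder of kinds, with zero-point energy as the next rung. This rung stands at a barrier of 14.7 kcal/mol in electronic energy with zero-point energy above the complex of the two partners at ωB97M-V/def2-TZVP//B3LYP-D3(BJ)/def2-SVP in the gas phase. Enthalpy is the rung after that. Here the step has a barrier of 13.7 kcal/mol in enthalpy above the complex of the two partners at ωB97M-V/def2-TZVP//B3LYP-D3(BJ)/def2-SVP in the gas phase. Then comes free energy with every vibration harmonic. That treatment gives a barrier of 17.6 kcal/mol in free energy (harmonic, 1 atm) above the complex of the two partners at ωB97M-V/def2-TZVP//B3LYP-D3(BJ)/def2-SVP in the gas phase. For comparison, going from electronic energy to free energy (harmonic, 1 atm) at B3LYP-D3(BJ)/def2-SVP in the gas phase raises the barrier, counted from the complex of the two partners, by 3.0 kcal/mol.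

The treatment of low modes after Grimme gives each vibration an entropy between that of a harmonic oscillator and that of a free rotor, closer to the rotor the softer the vibration, while zero-point energy and enthalpy stay harmonic. With it the step has a barrier of 16.3 kcal/mol in free energy (low modes after Grimme, 1 atm) above the complex of the two partners at ωB97M-V/def2-TZVP//B3LYP-D3(BJ)/def2-SVP in the gas phase. Alongside that, going from electronic energy to free energy (low modes after Grimme, 1 atm) at B3LYP-D3(BJ)/def2-SVP in the gas phase raises the barrier, counted from the complex of the two partners, by 1.7 kcal/mol.

The last setting among the kinds is the standard state. Changing it, the calculation has a barrier of 17.6 kcal/mol in free energy (harmonic, 1 M) above the complex of the two partners at ωB97M-V/def2-TZVP//B3LYP-D3(BJ)/def2-SVP in the gas phase, next to a barrier of 16.3 kcal/mol in free energy (low modes after Grimme, 1 M) above the complex of the two partners at ωB97M-V/def2-TZVP//B3LYP-D3(BJ)/def2-SVP in the gas phase.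

Next, the same geometries with other methods. Side by side, the barrier in electronic energy above the complex of the two partners in the gas phase, always with the saddle point and the minima on both sides as optimised at B3LYP-D3(BJ)/def2-SVP, comes to 14.0 kcal/mol at B3LYP-D3(BJ)/def2-SVP, 13.6 kcal/mol at M06-2X/6-31G(d), 14.9 kcal/mol at M06-2X/def2-TZVP and 14.6 kcal/mol at ωB97M-V/def2-TZVP. Taken singly, going from B3LYP-D3(BJ)/def2-SVP to M06-2X/6-31G(d)//B3LYP-D3(BJ)/def2-SVP, in electronic energy in the gas phase, moves the barrier, counted from the complex of the two partners, by 0.4 kcal/mol, which counts as about the same. Likewise, going from B3LYP-D3(BJ)/def2-SVP to M06-2X/def2-TZVP//B3LYP-D3(BJ)/def2-SVP, in electronic energy in the gas phase, moves the barrier, counted from the complex of the two partners, by 0.9 kcal/mol, which counts as about the same.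

What is left to vary for the barrier? Going from the gas phase to a conductor-like polarizable continuum model of acetonitrile at B3LYP-D3(BJ)/def2-SVP, in electronic energy, moves the barrier, counted from the complex of the two partners, by 0.3 kcal/mol, which counts as about the same, and going from the gas phase to the SMD (solvation model based on density) continuum model of acetonitrile at B3LYP-D3(BJ)/def2-SVP, in electronic energy, moves the barrier, counted from the complex of the two partners, by 0.3 kcal/mol, which counts as about the same. In the same way, going from the gas phase to a conductor-like polarizable continuum model of toluene at B3LYP-D3(BJ)/def2-SVP, in electronic energy, moves the barrier, counted from the complex of the two partners, by 0.2 kcal/mol, which counts as about the same, and going from the gas phase to the SMD (solvation model based on density) continuum model of toluene at B3LYP-D3(BJ)/def2-SVP, in electronic energy, moves the barrier, counted from the complex of the two partners, by 0.1 kcal/mol, which counts as about the same.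

Where does the step lead? The path ends at `COC1=C(C)CN=C1`, with a reaction energy in electronic energy between the minima at the two ends of the path at B3LYP-D3(BJ)/def2-SVP in the gas phase that comes to -91.9 kcal/mol. The closing figure is a reaction energy in electronic energy between the minima at the two ends of the path at ωB97M-V/def2-TZVP//B3LYP-D3(BJ)/def2-SVP in the gas phase that comes to -97.1 kcal/mol.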